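`[CH3:3][OH:9].FC(F)[C:6](c1ccccn1)=[O:8]>>[CH2:3]=[O:9].FC(F)[C@@H:6](c1ccccn1)[OH:8]`

`[CH3:3][OH:9].COc1cccc([C:6](C(F)F)=[O:8])c1>>[CH2:3]=[O:9].COc1cccc([C@H:6](C(F)F)[OH:8])c1`

Each of the two reactions drawn here, read from left to right, is an uncatalysed transfer of two hydrogens from an alcohol to a carbonyl group.

The 2-pyridyl member and the 3-methoxyphenyl member differ at a single position, the ring group on C6. In the 2-pyridyl member that group is a pyridine ring joined through the carbon beside its nitrogen; in the 3-methoxyphenyl member it is a benzene ring with a methoxy group meta to the point of attachment. Each of these rings has six atoms. The group is bonded directly to C6, the carbonyl carbon, an atom that gains a bond in the reaction. The remainder of the ketone is common to both members: C6 carries a difluoromethyl group and a double bond to O8. The alcohol in both is methanol, with C3 as its carbon, O9 as its oxygen, H3 on the carbon and H9 on the oxygen. In both reactions two bonds form, H3-C6 and H9-O8, and two break, H3-C3 and O9-H9. C6-O8 drops to a single bond and C3-O9 rises to a double bond. The products are formaldehyde, which holds C3 and O9, and a secondary alcohol in which C6 bears the former H3, the hydroxyl group O8-H9, the difluoromethyl group and the ring group of its member. C6 is a stereocentre in that alcohol, drawn with one configuration.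

The barriers are told in electronic energy, in the gas phase; a gap is called only where it is larger than 1.0 kcal/mol; the energies at both levels rest on the geometries optimised at B3LYP-D3(BJ)/def2-SVP; the zero of both barriers is the separated molecules.

For the 2-pyridyl member the barrier at B3LYP/def2-SVP is 25.7 kcal/mol, for the 3-methoxyphenyl member it is 27.1 kcal/mol, a gap of 1.4 kcal/mol with the 2-pyridyl member as the lower.

The 2-pyridyl member's barrier stands at 21.1 kcal/mol and the 3-methoxyphenyl member's at 22.2 kcal/mol at B3LYP-D3(BJ)/def2-SVP: the two lie 1.1 kcal/mol apart, and the 2-pyridyl member has the lower barrier.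

Going from B3LYP/def2-SVP to B3LYP-D3(BJ)/def2-SVP, the barrier of the 2-pyridyl member moves by -4.6 kcal/mol, that of the 3-methoxyphenyl member by -4.9 kcal/mol: the gap (the 3-methoxyphenyl member's barrier less the 2-pyridyl member's) goes from +1.4 kcal/mol to +1.1 kcal/mol and so moves by 0.3 kcal/mol.

Taking the counted pairs of the class together, 250 pairs of 226 reactions, a barrier's move has a median size of 5.2 kcal/mol, a gap's move one of 0.6 kcal/mol, and eight of ten gaps move by no more than 1.2 kcal/mol; where the gap is called at B3LYP/def2-SVP, in 144 pairs, the order holds at B3LYP-D3(BJ)/def2-SVP in 111, turns in none and is too close to call in 33; the count holds this pair too.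

Should a further pair of this class come up, the gap at B3LYP-D3(BJ)/def2-SVP is estimated as the gap at B3LYP/def2-SVP, plus or minus 1.2 kcal/mol in eight cases of ten; a barrier by itself moves by 5.2 kcal/mol in the median, at least twice as far as a gap (0.6 kcal/mol); these numbers are on the change of level alone, not on how true either level is.

The gap of this pair moves by 0.3 kcal/mol, which lies within the 1.2 kcal/mol of eight in ten; and the order stands: the lower barrier is the 2-pyridyl member's at B3LYP/def2-SVP and at B3LYP-D3(BJ)/def2-SVP.

How often such an estimate holds was counted on some computed cases of the class; for further cases it may hold less often.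

The barriers are better taken from ωB97M-V/def2-TZVP, which on the same geometries gives 30.2 kcal/mol for the 2-pyridyl member and 31.3 kcal/mol for the 3-methoxyphenyl member.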